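What could the forecaster see, and what not? It could see the two drawn structures, `[H]/N=[C:7](/N)[N+:9]([O-:1])=[CH2:3]` and `[H]/N=[C:7](/N)[CH2:3][N:9]=[O:1]`, the list of bonds that change, and the level and medium of the calculation. It saw no energy, no length and no bond order. From the drawing alone anyone can read the following. The amidine carbon C7, which bears an imine nitrogen and an amino group, sits on N9. N9 carries a formal positive charge, O1 a formal negative one, and N9 is drawn with a double bond to the methylene carbon C3. In the product C7 is attached to C3. C3-C7 forms and C7-N9 breaks. C3-N9 drops to a single bond, and N9-O1 rises to a double bond. Three of the labelled atoms, C3, C7 and N9, make up the ring in which the carbon moves across; O1 lies outside that ring.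

What has to be known to estimate the height of the climb? The forecaster reasoned that the migrating carbon would have to slide sideways with no outside partner to help it. It thought that the amidine group conjugated with the charged nitrogen should stabilise the starting material, and that this conjugation would be lost as C7 left N9. The forecaster argued that the amidine lone pairs could give only limited help at the bridged point, since the pi system of the migrating carbon was thought to stand orthogonal to the changing bonds. The forecaster concluded that the step should be slow and costly in energy.

And the geometry? The forecaster pictured C7 bridging C3 and N9, partly attached to both. It reasoned that partial bonding of like size on both sides should leave both bonds stretched beyond ordinary single bonds, the forming one somewhat the longer. The forecaster inferred that the saddle point would lie midway between the two ends.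

Now the calculation, beginning with what a length has to be compared against. The breaking bond starts as C7-N9 at 1.52 Å at the reactant end of the path, and the new bond ends as C3-C7 at 1.53 Å at the product end of the path. How long is the new bond at the saddle point? The optimised structure has C3-C7 at 2.18 Å at the transition state. On this distance, the forecast of 2.05 Å for C3-C7 is 0.13 Å shorter than the calculated value and counts as a hit. The other side of the bridge is the bond that gives way, found as C7-N9 at 2.03 Å. The forecast of 1.90 Å for C7-N9 is 0.13 Å shorter than the calculated value and counts as a hit.

Is this point a true saddle for the shift? It has a single imaginary frequency of 615i cm-1, and within that motion C3-C7 makes up 62% of the stretching of the two forming and breaking bonds in the imaginary mode.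

Lengths do not say how much bonding remains, and a convention is needed here: bond orders are Wiberg bond orders in the IAO basis and charges are IAO charges, at B3LYP-D3(BJ)/def2-SVP. The bridge shows a C3-C7 bond order of 0.31 at the transition state and a C7-N9 bond order of 0.28. The two bonds that only change order stand at an N9-O1 bond order of 1.45 and a C3-N9 bond order of 1.42. How far has each side of the bridge come? For the new bond, C3-C7 has made 32% of its change in bond order; for the old one, C7-N9 has made 68% of its change in bond order. As for the sequence, along the path C3-C7 lags behind C7-N9, and the path runs in one stage. Averaged over both, the two forming and breaking bonds have made 50% of their change in bond order on average at the transition state. Where that places the saddle point on the path: the blind forecast that the transition state would be central holds: this is a central transition state.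

Where does the charge go meanwhile? N9 carries a charge of 0.25 e on N9 at the reactant end of the path and a charge of 0.06 e on N9 at the transition state. For the migrating carbon the values are a charge of 0.33 e on C7 at the reactant end of the path and a charge of 0.33 e on C7 at the transition state.

The energies remain, and they need their frame: energies are given in electronic energy at ωB97M-V/def2-TZVP//B3LYP-D3(BJ)/def2-SVP in the gas phase, unless something else is named, and a barrier is counted from the minimum at the reactant end of the path. What separates the two ends? The computed answer is a 2.2 kcal/mol reaction energy in electronic energy between the minima at the two ends of the path at ωB97M-V/def2-TZVP//B3LYP-D3(BJ)/def2-SVP in the gas phase. How high is the climb, and does it depend on the functional? With the same geometries throughout, the barrier in electronic energy above the minimum at the reactant end of the path in the gas phase, always with the saddle point and the minima on both sides as optimised at B3LYP-D3(BJ)/def2-SVP, comes to 49.8 kcal/mol at B3LYP-D3(BJ)/def2-SVP, 50.6 kcal/mol at M06-2X/def2-TZVP and 50.2 kcal/mol at ωB97M-V/def2-TZVP. For the height of the barrier, the blind forecast of 45.0 kcal/mol for the barrier in electronic energy above the minimum at the reactant end of the path at ωB97M-V/def2-TZVP//B3LYP-D3(BJ)/def2-SVP in the gas phase lies 5.2 kcal/mol under the calculated value.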